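The ring of atoms in which the bonds change has six members at the saddle point of `[O:5]=[CH2:3].C=C(C)[CH:2]([OH:9])[C:1](=C)C>>C=[C:1](C)[CH2:3][OH:5].C=C(C)[CH:2]=[O:9]`: C1, C2, O9, H9, O5 and C3. The two reactants are `C=O` and `C=C(C)[CH:2]([OH:9])[C:1](=C)C`. In the second of these, C2 carries the hydroxyl oxygen O9, with H9 on it, and two alkenyl carbons, of which C1 is the labelled one. C1 bears a methyl group and a methylene end, and it keeps both throughout.

Read round the ring, the drawn structures tell what has to happen. C3-C1 forms and O5-H9 forms. C1-C2 breaks and H9-O9 breaks. C2-O9 rises to a double bond, and C3-O5 drops to a single bond. The alkenyl group thus passes from C2 to C3, and H9 passes from O9 to O5. Two products leave: the alcohol `C=[C:1](C)[CH2:3][OH:5]`, in which C3 carries O5 and the former H9 sits on O5, and the aldehyde `C=C(C)[CH:2]=[O:9]`, in which C2 keeps its other alkenyl group.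

The saddle point and the minima on both sides were optimised at B3LYP-D3(BJ)/def2-SVP in the gas phase; every other level named below is a single point on those geometries. How high does this saddle point stand above the two reactants? And by how much does that number differ from one level to the next? What follows is electronic energy at B3LYP-D3(BJ)/def2-SVP in the gas phase wherever nothing else is named, with each barrier counted from the separated molecules.

The shifts come before the barriers themselves. The dispersion term belongs to the geometry's own level, and the account starts there. At B3LYP-D3(BJ)/def2-SVP, in electronic energy, the D3(BJ) dispersion term lowers the barrier, counted from the separated molecules, by 6.3 kcal/mol. Two further levels differ from it in functional and in basis set. In electronic energy in the gas phase, the change from B3LYP-D3(BJ)/def2-SVP to M06-2X/def2-TZVP//B3LYP-D3(BJ)/def2-SVP raises the barrier, counted from the separated molecules, by 8.2 kcal/mol. For the other of the two, in electronic energy in the gas phase, the change from B3LYP-D3(BJ)/def2-SVP to ωB97M-V/def2-TZVP//B3LYP-D3(BJ)/def2-SVP raises the barrier, counted from the separated molecules, by 10.7 kcal/mol.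

How high, then, is the saddle point at each level? On the geometries optimised at B3LYP-D3(BJ)/def2-SVP, the saddle point's and those of the minima on both sides, the barrier in electronic energy above the separated molecules in the gas phase comes to 39.4 kcal/mol at B3LYP-D3(BJ)/def2-SVP, 45.7 kcal/mol at B3LYP/def2-SVP, 47.6 kcal/mol at M06-2X/def2-TZVP and 50.1 kcal/mol at ωB97M-V/def2-TZVP.

The whole step, from the two reactants to the two products, remains to be counted. How much energy separates the two sides? The step has a reaction energy of -9.5 kcal/mol in electronic energy between the separate, relaxed molecules of the two sides at B3LYP-D3(BJ)/def2-SVP in the gas phase. Next comes a reaction energy of -12.4 kcal/mol in electronic energy between the separate, relaxed molecules of the two sides at B3LYP/def2-SVP//B3LYP-D3(BJ)/def2-SVP in the gas phase. The remaining pair is a reaction energy of -8.8 kcal/mol in electronic energy between the separate, relaxed molecules of the two sides at M06-2X/def2-TZVP//B3LYP-D3(BJ)/def2-SVP in the gas phase and a reaction energy of -8.3 kcal/mol in electronic energy between the separate, relaxed molecules of the two sides at ωB97M-V/def2-TZVP//B3LYP-D3(BJ)/def2-SVP in the gas phase.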